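`CC[C:6]#[N+:1][O-:9].C[C:8]#[C:3]Br`

The ring in which the bonds change has five atoms, C6, N1, O9, C3 and C8, and the reaction as drawn shows where each one starts and ends: `CC[C:6]#[N+:1][O-:9].C[C:8]#[C:3]Br>>CC[c:6]1[n:1][o:9][c:3](Br)[c:8]1C`. As drawn, from left to right, this step is a 1,3-dipolar cycloaddition of a nitrile oxide to an alkyne. On the left, C6 carries the ethyl group and is joined to N1, which holds O9; on the other partner, C8 carries the methyl group and C3 carries the bromine. Two bonds form, C6-C8 and O9-C3, and the product is a five-membered ring with the ethyl group, the methyl group and the bromine on its three carbons.

A sceptic asks what a number for this step is a number of. Which energy is meant when someone says "the barrier"? Counted from where? What becomes of it when the kind of energy changes, and what when the level changes? Where does the path end?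

Those questions need a convention before a value: the level is ωB97M-V/def2-TZVP//B3LYP-D3(BJ)/def2-SVP in the gas phase, the energies are given in electronic energy and a barrier is counted from the separated molecules, unless something else is named. For this step the calculation finds a barrier of 18.3 kcal/mol in electronic energy above the separated molecules at ωB97M-V/def2-TZVP//B3LYP-D3(BJ)/def2-SVP in the gas phase.

What does the bare electronic energy leave out? Zero-point energy is the energy of vibration that a molecule retains even in its lowest state. With that term included, the step has a barrier of 19.0 kcal/mol in electronic energy with zero-point energy above the separated molecules at ωB97M-V/def2-TZVP//B3LYP-D3(BJ)/def2-SVP in the gas phase. Does the shift look any different on the level of the geometry? Going from electronic energy to electronic energy with zero-point energy at B3LYP-D3(BJ)/def2-SVP in the gas phase moves the barrier, counted from the separated molecules, by 0.7 kcal/mol: the two values count as about the same.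

Enthalpy comes next, with a barrier of 18.5 kcal/mol in enthalpy above the separated molecules at ωB97M-V/def2-TZVP//B3LYP-D3(BJ)/def2-SVP in the gas phase. Going from electronic energy to enthalpy at B3LYP-D3(BJ)/def2-SVP in the gas phase moves the barrier, counted from the separated molecules, by 0.2 kcal/mol: the two values count as about the same.

And free energy? The harmonic treatment yields a barrier of 30.2 kcal/mol in free energy (harmonic, 1 atm) above the separated molecules at ωB97M-V/def2-TZVP//B3LYP-D3(BJ)/def2-SVP in the gas phase. Going from electronic energy to free energy (harmonic, 1 atm) at B3LYP-D3(BJ)/def2-SVP in the gas phase raises the barrier, counted from the separated molecules, by 11.9 kcal/mol. What does the treatment of the low modes do to that? The step now stands at a barrier of 30.8 kcal/mol in free energy (low modes after Grimme, 1 atm) above the separated molecules at ωB97M-V/def2-TZVP//B3LYP-D3(BJ)/def2-SVP in the gas phase. The standard state is the last setting of this kind to check. The harmonic treatment there yields a barrier of 28.3 kcal/mol in free energy (harmonic, 1 M) above the separated molecules at ωB97M-V/def2-TZVP//B3LYP-D3(BJ)/def2-SVP in the gas phase. With the low modes after Grimme, the step has a barrier of 28.9 kcal/mol in free energy (low modes after Grimme, 1 M) above the separated molecules at ωB97M-V/def2-TZVP//B3LYP-D3(BJ)/def2-SVP in the gas phase. Going from electronic energy to free energy (low modes after Grimme, 1 M) at B3LYP-D3(BJ)/def2-SVP in the gas phase raises the barrier, counted from the separated molecules, by 10.6 kcal/mol.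

Which value does each level give on one and the same set of geometries? Level after level on the same structures (the saddle point and the minima on both sides, from B3LYP-D3(BJ)/def2-SVP), the barrier in electronic energy above the separated molecules in the gas phase reads 14.3 kcal/mol at B3LYP-D3(BJ)/def2-SVP, 12.6 kcal/mol at B3LYP-D3(BJ)/6-31G(d), 16.5 kcal/mol at PBE0-D3(BJ)/def2-TZVP, 20.6 kcal/mol at ωB97X-D/def2-TZVP and 18.3 kcal/mol at ωB97M-V/def2-TZVP. Each one can be held against the level that built those geometries. From B3LYP-D3(BJ)/def2-SVP to B3LYP-D3(BJ)/6-31G(d)//B3LYP-D3(BJ)/def2-SVP the barrier, counted from the separated molecules, falls by 1.7 kcal/mol; both barriers are in electronic energy in the gas phase. Next, from B3LYP-D3(BJ)/def2-SVP to PBE0-D3(BJ)/def2-TZVP//B3LYP-D3(BJ)/def2-SVP the barrier, counted from the separated molecules, rises by 2.2 kcal/mol; both barriers are in electronic energy in the gas phase. Then, from B3LYP-D3(BJ)/def2-SVP to ωB97X-D/def2-TZVP//B3LYP-D3(BJ)/def2-SVP the barrier, counted from the separated molecules, rises by 6.3 kcal/mol; both barriers are in electronic energy in the gas phase.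

Where does the path lead? The path has a -82.4 kcal/mol reaction energy in electronic energy between the minima at the two ends of the path at ωB97M-V/def2-TZVP//B3LYP-D3(BJ)/def2-SVP in the gas phase. The same path has a -77.7 kcal/mol reaction energy in electronic energy between the minima at the two ends of the path at B3LYP-D3(BJ)/def2-SVP in the gas phase.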